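I start from the drawn step: `C/C=C/C=C/C1=CC2=CC(=O)[C@](C)(OC(=O)[C@H](C)[OH:1])C(=O)C2=CO1.CC(C)[C:9](=O)[n+:5]1ccc(N2CCCC2)cc1.CC(=O)[O-:7]>>C/C=C/C=C/C1=CC2=CC(=O)[C@](C)(OC(=O)[C@H](C)[O:1][C:9](=O)C(C)C)C(=O)C2=CO1.CC(=O)[OH:7].c1c[n:5]ccc1N1CCCC1`. The forecaster reasoned at once that acetate would act as a general base for the attacking hydroxyl oxygen. What happens here is an acyl transfer from an acyl pyridinium ion to an alcohol, with a carboxylate taking the proton. The forecaster was shown the drawings, the changing bonds, the method and the questions, but no number.

I read the labels. O1 carries H1 in the substrate. C9 is the carbonyl carbon bonded to N5 in the isobutyryl pyrrolidinopyridinium. O7 is the charged oxygen of the acetate. O1-C9 forms, H1-O7 forms, C9-N5 breaks and O1-H1 breaks. I commit to that and move to the height of the step.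

The forecaster pictured a tight ion pair on the reactant side. It expected the neutralised charge to be very favourable. It reasoned that the stabilised ion pair would keep the barrier from vanishing. It thought the pyrrolidino group would make the acyl pyridinium less electrophilic. It expected the branched isobutyryl group and the secondary alcohol to add resistance. It assumed the neighbouring ester group would make O1 slightly less nucleophilic and more acidic. In the gas phase acetate should be a very strong base, and the forecaster reasoned that the proton would move readily and pay for the attack. It concluded that a barrier would remain between these opposing effects.

Now the shape of the transition state. The forecaster reasoned that the proton would be substantially transferred. It argued that an alkoxide-like oxygen should attack far better than a neutral hydroxyl group in the gas phase. H1 should sit closer to O7 than to O1. The forecaster expected H1-O7 to be close to a finished hydroxyl bond. It judged that a strong electrophile and a strong base pointed to a fairly early approach to C9. It expected O1-C9 to be partly formed, and it thought the branched group would keep that distance from being short. That distance should exceed a finished tetrahedral carbon-oxygen bond.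

Now I go to the calculation. The energies and geometries stem from OrbMol v2, which is a neural network potential. The potential approximates ωB97M-V/def2-TZVPD. A small network taught on like steps at the potential's target DFT level adjusted the electronic energies and left the geometries unchanged. Gas-phase electronic energy is meant, measured from the minimum on the reactant side; at the reactant end the molecules form one complex.

How high is the step? The climb comes out as a barrier of 6.0 kcal/mol. The blind guess of 12.0 kcal/mol for the barrier lay 6.0 kcal/mol too high. Beside it I set a -18.9 kcal/mol reaction energy, between the two end minima, the products lying together as one complex. One conformer and arrangement of the partners was followed, and a lower one may exist.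

I turn to the bonds. Wiberg bond orders were taken from GFN2-xTB.

I take C9-N5 and set a C9-N5 distance of 1.46 Å at the path's reactant end beside C9-N5 of length 1.51 Å in the transition state. I add a bond order of 0.86 for C9-N5.

For O1-H1 I have an O1-H1 separation of 1.00 Å at the start of the path against an O1-H1 distance of 1.18 Å at the saddle point. That goes with a bond order of 0.44 for O1-H1.

Next is O1-C9, and I write down a bond order of 0.23 for O1-C9. The same structure has O1-C9 at 2.09 Å in the transition structure. The forecast of 1.75 Å for O1-C9 came out 0.34 Å too short. I note O1-C9 at 1.36 Å at the path's end.

One bond remains, the one that H1 makes to the acetate. I write down an H1-O7 distance of 0.98 Å in the path's last minimum. I note a bond order of 0.39 for H1-O7 at the saddle point. With it stands an H1-O7 distance of 1.24 Å in the transition structure. The forecast of 1.10 Å for H1-O7 came out 0.14 Å too short. The guess that H1 would sit closer to O7 than to O1 did not hold, as H1 is still slightly nearer O1 at the saddle point. The electronic energies include no zero-point energy, while a hydrogen moves in this step. Not drawn is a hydrogen bond at the end, from the former H1 to a carbonyl oxygen (three bonds from O1). The path ends with the pyridine off the carbon, and a shallow adduct in between cannot be ruled out at the reference level.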